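`C1O[CH2:4][C:3]12[O:5][CH2:8]2`

Begin with what has to happen, bond by bond. C3-H4 forms. C4-H4 breaks, C8-C3 breaks, and O5-C3 breaks. C3-C4 and O5-C8 go from single to double bonds. That is the whole list that the drawn reaction `C1O[CH2:4][C:3]12[O:5][CH2:8]2>>[O:5]=[CH2:8].C1O[CH:4]=[CH:3]1` demands, and it is worth checking against the structures before any number is asked for.

The reactant `C1O[CH2:4][C:3]12[O:5][CH2:8]2` is a spiro compound. C3 is the shared atom of a four-membered ring holding one oxygen and a three-membered ring made of C3, O5 and C8. C4 is the ring neighbour of C3 and carries H4. The products are `[O:5]=[CH2:8]`, which takes O5 and C8 away as a pair, and `C1O[CH:4]=[CH:3]1`, in which the former H4 stands on C3 and a double bond is drawn from C3 to C4. The hydrogen moves from one carbon to its neighbour, and the small ring leaves C3 at both of its attachments.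

What is open? Where on the path does the transition state lie, and how high is it? Do the two bonds from C3 to the three-membered ring give way as a pair, or one and then the other? And where is H4 when the energy is at its top?

Two conventions have to be fixed before anything can be weighed. For the energies, the level is B3LYP-D3(BJ)/def2-SVP in the gas phase and the energies are given in electronic energy, unless something else is named; a barrier is counted from the minimum at the reactant end of the path. For the bonds, the bond orders are of Wiberg's kind, in the IAO basis.

Now the location of the top: the transition state comes at 35% of the stretch of the path in which the bonds change. What has to be known there is where H4 stands between C4 and C3, and what remains of each of the two bonds holding the small ring. In the computed path, 35% into the stretch of the path in which the bonds change, the electronic energy at B3LYP-D3(BJ)/def2-SVP in the gas phase stands at 73.9 kcal/mol above the minimum at the reactant end of the path; C3-H4 is 1.31 Å long (bond order 0.46), C4-H4 is 1.41 Å long (0.40), C8-C3 is 1.53 Å long (0.91), O5-C3 is 2.10 Å long (0.29).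

How high is the barrier, then? The calculation yields a 73.9 kcal/mol barrier in electronic energy above the minimum at the reactant end of the path at B3LYP-D3(BJ)/def2-SVP in the gas phase. A sceptic asks what a second functional on the same geometry tells; it returns a 76.2 kcal/mol barrier in electronic energy above the minimum at the reactant end of the path at ωB97M-V/def2-TZVP//B3LYP-D3(BJ)/def2-SVP in the gas phase.

The question of the two ring bonds can now be put directly. As for their sequence, along the path C8-C3 lags behind O5-C3. The hydrogen can be set against the same carbon-carbon bond: along the path C3-H4 changes before C8-C3.

What remains is the product end. The things to look at there are the distance from C8 to C3, the bond order between them, and the energy at which the two fragments stand; 97% into the stretch of the path in which the bonds change, the electronic energy at B3LYP-D3(BJ)/def2-SVP in the gas phase stands at 25.3 kcal/mol above the minimum at the reactant end of the path; C3-H4 is 1.08 Å long (bond order 0.93), C4-H4 is 2.23 Å long (0.01), C8-C3 is 2.14 Å long (0.21), O5-C3 is 2.72 Å long (0.03).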